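`CNC(=O)[C@@H:3]([CH3:1])[O:8][C:2](C)=[O:5]`

Take the bonds H1-O5, H1-C1 and C3-O8 in `CNC(=O)[C@@H:3]([CH3:1])[O:8][C:2](C)=[O:5]>>CNC(=O)[CH:3]=[CH2:1].C[C:2](=[O:8])[OH:5]`: which of them are made and which are broken?

As drawn, from left to right, this step is an ester pyrolysis (syn elimination of an acid from a carboxylic or carbonic ester).

You make H1-O5, and you break H1-C1 and C3-O8. What are you starting from? The left side holds one molecule, an acetate ester. Its alcohol carbon, C3, is a stereocentre as drawn and carries a hydrogen, the methyl carbon C1 and a methylamide carbonyl group. O8 links C3 to the acyl carbon C2, which carries its own methyl group and has O5 as its carbonyl oxygen.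

And the right side? You find two molecules: the methylamide of acrylic acid, and acetic acid. H1 passes from C1 to O5, and O8 stays on C2 once it has left C3. What becomes of the carbon chain? C1-C3 rises to a double bond, with C1 now a methylene end and C3 carrying one hydrogen and the amide carbonyl, and the stereocentre is gone. What becomes of the acetate part? O8-C2 rises to a double bond, and C2-O5 drops to a single bond, with O5 now the hydroxyl oxygen of the acid. At the transition state, the reacting atoms form a ring of six atoms.

A reaction energy is the difference between the separate, relaxed molecules of the two sides; one set of geometries, optimised at B3LYP-D3(BJ)/def2-SVP, serves both levels; the comparison is of electronic energies in the gas phase. This step's reaction energy reads 22.8 kcal/mol at B3LYP-D3(BJ)/def2-SVP and 19.6 kcal/mol at ωB97M-V/def2-TZVP, a shift of -3.2 kcal/mol. Within the class, over 220 counted steps, the median shift is -2.0 kcal/mol and eight of ten fall between -3.3 kcal/mol and -0.9 kcal/mol; this step is among those counted and lies inside that span. As to a further step of the class, its reaction energy at B3LYP-D3(BJ)/def2-SVP less 2.0 kcal/mol stands for the one at ωB97M-V/def2-TZVP; the margin is 1.3 kcal/mol, that span's farthest reach from its median; what the margin covers is the shift's spread among the counted steps, not the error of either level. Applied to this step, the rule turns 22.8 kcal/mol into 20.8 kcal/mol (less 2.0 kcal/mol); at ωB97M-V/def2-TZVP the calculation gives 19.6 kcal/mol; 1.2 kcal/mol apart, inside the margin.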